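`C[C:4](=[CH2:2])[C:1](F)=[CH2:3].FC(F)(F)[CH:9]=[O:6]>>C[C:4]1=[C:1](F)[CH2:3][C@H:9](C(F)(F)F)[O:6][CH2:2]1`

`C[C:4](=[CH2:2])[C:1](F)=[CH2:3].C[CH:9]=[O:6]>>C[C:4]1=[C:1](F)[CH2:3][C@H:9](C)[O:6][CH2:2]1`

Taken from left to right as drawn, the one reaction is a hetero-Diels-Alder reaction of a diene with a heterodienophile and so is the other.

The group on C9 is the single change: a trifluoromethyl group in the trifluoromethyl member, a methyl group in the methyl member. On the left-hand side of each reaction stand two molecules. One is the same in both members: a diene with the carbon chain C2, C4, C1, C3, in which C4-C2 and C3-C1 are double bonds, C4 bears a methyl group and C1 bears a fluorine. The other is an aldehyde, in which C9 is double-bonded to O6. On the right-hand side of each reaction stands one molecule, with a six-membered ring of C1, C3, C9, O6, C2 and C4. This ring has two bonds that the left-hand side lacks: C3-C9 forms and C2-O6 forms. C4-C2 drops to a single bond, C3-C1 drops to a single bond, C9-O6 drops to a single bond, and C1-C4 rises to a double bond. The varied group stands directly on an atom whose bonds change. On the left-hand side, that atom is the aldehyde carbon; on the right-hand side, it is the ring carbon bonded to C3 and O6.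

Two reaction energies within 1.0 kcal/mol of each other are too close to call; otherwise the more negative one is named as the lower; in the solvent model no structure is relaxed again: reactants and products stand as optimised in the gas phase; both reaction energies are defined alike: the difference between the separate, relaxed molecules of the two sides, with the left-hand side subtracted; only the medium changes; the reaction energies stay electronic and at B3LYP-D3(BJ)/def2-SVP.

For the reaction energy in the gas phase the calculation returns -36.4 kcal/mol for the trifluoromethyl member and -27.7 kcal/mol for the methyl member; the two differ by 8.7 kcal/mol, with the trifluoromethyl member the lower.

Taken in a conductor-like polarizable continuum model of toluene, the reaction energy is -35.8 kcal/mol in the trifluoromethyl member's case and -26.2 kcal/mol in the methyl member's; the two differ by 9.6 kcal/mol, with the trifluoromethyl member the lower.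

On paper, the methyl member's reaction forwards and the trifluoromethyl member's backwards add up to an exchange, whose energy is the methyl member's reaction energy less the trifluoromethyl member's.

The shifts from the gas phase to the conductor-like model of toluene are +0.6 kcal/mol (the trifluoromethyl member) and +1.5 kcal/mol (the methyl member); the difference was +8.7 kcal/mol and becomes +9.6 kcal/mol: a change of 0.9 kcal/mol.

For this class the count runs over 479 pairs, which draw on 470 reactions: signs aside, the median is 1.1 kcal/mol for a reaction energy's shift and 0.3 kcal/mol for a difference's change, and 0.7 kcal/mol bounds the change in eight pairs out of ten; a lower member can be named in the gas phase in 337 pairs: in the conductor-like model of toluene the same member is lower in 324, the other in none, and the call is too close in 13; that count includes this pair.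

If a further pair from the class is to be judged, the difference in the conductor-like model of toluene can be put equal to the one in the gas phase, a rule that is off by 0.7 kcal/mol or less eight times out of ten; of the 337 ranked pairs the ranking survives in 324; single reaction energies are shifted at least twice as much, 1.1 kcal/mol against 0.3 kcal/mol in the median; the counts compare one setting with the other and give no verdict on the continuum model.

In this pair the difference changes by 0.9 kcal/mol, outside the rule's 0.7 kcal/mol; in the gas phase as in the conductor-like model of toluene, the lower reaction energy belongs to the trifluoromethyl member.

How often such an estimate holds was counted on some computed cases of the class; for further cases it may hold less often.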